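What has to be known first? The atoms and their bonds, at the reactant end of the path, with every bond as drawn: `C[Si](C)(C)[C:4]1=[CH:7][C@H:3](C)[C:2](=[O:5])[CH2:6]1>>C[Si](C)(C)[C:4](/[CH:7]=[CH:3]\C)=[CH2:6].[C-:2]#[O+:5]`. The reactant `C[C@H:3]1[CH:7]=[C:4]([Si](C)(C)C)[CH2:6][C:2]1=[O:5]` is a ketone with a five-membered ring. C2 carries O5 as its carbonyl oxygen and has C3 and C6 as its ring neighbours. C3 also bears the methyl group. C6 is a methylene carbon. C4 bears the trimethylsilyl group and shares the ring double bond with C7. On the right stand `C=C(/C=C\C)[Si](C)(C)C`, an open chain, and `[C-]#[O+]`.

As drawn, from left to right, this step is a cheletropic loss of carbon monoxide from a cyclic ketone to a diene.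

Now set the two sides against each other. C3-C2 breaks. C6-C2 breaks. Both of these bonds end at C2, the carbon that leaves with O5. C3-C7 rises to a double bond, C4-C6 rises to a double bond, and C7-C4 drops to a single bond. C2-O5, drawn double on the left, is drawn triple on the right. The methyl group stays on C3 and the trimethylsilyl group stays on C4 on both sides.

The drawing gives that bookkeeping and stops there. How high is the pass between the two ends? Where along the path does the transition state lie? And do C3-C2 and C6-C2 change together or one after the other?

Numbers need their terms: what follows is electronic energy at B3LYP-D3(BJ)/def2-SVP in the gas phase wherever nothing else is named, with each barrier counted from the minimum at the reactant end of the path. And the bond orders are of Wiberg's kind, in the IAO basis.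

What has to be read at each place along the path? Three things: where the place lies, what its energy is, and what length and bond order the two breaking bonds have there. The pair to watch on the climb is the pair that ties C2 into the ring, C3-C2 and C6-C2.

At 23% of the stretch of the path in which the bonds change the electronic energy at B3LYP-D3(BJ)/def2-SVP in the gas phase is 38.5 kcal/mol above the minimum at the reactant end of the path, with C3-C2 at 1.81 Å (bond order 0.76), C6-C2 at 1.83 Å (0.76).

Next comes the top of the pass. Where does it sit? The transition state lies at 54% of the stretch of the path in which the bonds change. Judged by how far the bond changes have come, the transition state is central.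

How high is that top? The calculation gives a 56.8 kcal/mol barrier in electronic energy above the minimum at the reactant end of the path at B3LYP-D3(BJ)/def2-SVP in the gas phase. Beside it stands a 60.4 kcal/mol barrier in electronic energy above the minimum at the reactant end of the path at ωB97M-V/def2-TZVP//B3LYP-D3(BJ)/def2-SVP in the gas phase.

That leaves the question of order. Does one of the two bonds go while the other holds? Along the path C6-C2 and C3-C2 change together. What evidence stands behind that? C3-C2 is half changed at 47% of the stretch of the path in which the bonds change, and C6-C2 is half changed at 46% of that stretch. The path runs in one stage.

What remains of C3-C2 and C6-C2 on the far side of the pass?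

At 96% of the stretch of the path in which the bonds change the electronic energy at B3LYP-D3(BJ)/def2-SVP in the gas phase is 41.7 kcal/mol above the minimum at the reactant end of the path, with C3-C2 at 2.59 Å (bond order 0.06), C6-C2 at 2.62 Å (0.06). At 96% of that stretch the path is not yet at its end: the energy there lies 12.1 kcal/mol above the minimum at the product end of the path. The step carries a reaction energy in electronic energy between the minima at the two ends of the path at B3LYP-D3(BJ)/def2-SVP in the gas phase that comes to 29.6 kcal/mol.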